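Look at what sits around the reacting atoms in this reaction: `FC(F)(F)c1cccc(/[CH:7]=[CH:8]/[CH2:3][N:2]=[N+:1]=[N-:9])c1>>FC(F)(F)c1cccc([C@@H:7]([N:9]=[N+:1]=[N-:2])[CH:8]=[CH2:3])c1`. On the left, C7 carries a hydrogen and a benzene ring, and that ring has a trifluoromethyl group in the meta position. C7 is joined by a double bond to C8, which carries a hydrogen and leads on to the methylene carbon C3. C3 holds the azide group through N2, and the chain runs from N2 over the central N1 to the end nitrogen N9. On the right, the azide group sits on C7, now attached through N9, and C8 and C3 form a vinyl group with a methylene end.

What must change? One bond forms and one breaks: N9-C7 forms and N2-C3 breaks. C3-C8 rises to a double bond, and C8-C7 drops to a single bond.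

As drawn, from left to right, this step is a [3,3]-sigmatropic shift of an allylic azide (Winstein rearrangement).

Now for your questions. How high is the barrier? From which point do you count it? How does one saddle point look through several methods? Before we quote anything, let us fix the convention. Energies are given in electronic energy at ωB97M-V/def2-TZVP//B3LYP-D3(BJ)/def2-SVP in the gas phase, unless something else is named, and a barrier is counted from the reactant at its lowest located minimum.

So how high is it? The calculation finds a barrier in electronic energy above the reactant at its lowest located minimum at ωB97M-V/def2-TZVP//B3LYP-D3(BJ)/def2-SVP in the gas phase that comes to 28.1 kcal/mol.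

Where does the count start? As drawn, only one molecule takes part. The path itself also offers a starting point of its own, and from there you meet a barrier in electronic energy above the minimum at the reactant end of the path at ωB97M-V/def2-TZVP//B3LYP-D3(BJ)/def2-SVP in the gas phase that comes to 28.1 kcal/mol.

Now turn to the methods, one saddle point seen several ways. With the saddle point and the minima on both sides kept as optimised at B3LYP-D3(BJ)/def2-SVP, the barrier in electronic energy above the reactant at its lowest located minimum in the gas phase comes to 25.6 kcal/mol at B3LYP-D3(BJ)/def2-SVP, 28.8 kcal/mol at M06-2X/6-31G(d), 26.9 kcal/mol at PBE0-D3(BJ)/def2-TZVP, 30.0 kcal/mol at ωB97X-D/def2-TZVP and 28.1 kcal/mol at ωB97M-V/def2-TZVP.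

How does each method compare with the one that made the geometries? Take the shifts one at a time, beginning with the smallest basis set of the group. Set against B3LYP-D3(BJ)/def2-SVP, M06-2X/6-31G(d)//B3LYP-D3(BJ)/def2-SVP raises the barrier, counted from the reactant at its lowest located minimum, by 3.2 kcal/mol, both in electronic energy in the gas phase. What about the next one? Set against B3LYP-D3(BJ)/def2-SVP, PBE0-D3(BJ)/def2-TZVP//B3LYP-D3(BJ)/def2-SVP raises the barrier, counted from the reactant at its lowest located minimum, by 1.3 kcal/mol, both in electronic energy in the gas phase. And the last of the three? Set against B3LYP-D3(BJ)/def2-SVP, ωB97X-D/def2-TZVP//B3LYP-D3(BJ)/def2-SVP raises the barrier, counted from the reactant at its lowest located minimum, by 4.4 kcal/mol, both in electronic energy in the gas phase.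

Where does the step lead you? The step has a 4.2 kcal/mol reaction energy in electronic energy between the minima at the two ends of the path at B3LYP-D3(BJ)/def2-SVP in the gas phase. The path shows a 2.3 kcal/mol reaction energy in electronic energy between the minima at the two ends of the path at ωB97M-V/def2-TZVP//B3LYP-D3(BJ)/def2-SVP in the gas phase.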